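What can be read off the structures before any number is asked for? The reactant is `C=C(O[C:7](C)=[O:4])[CH:5](C)[OH:6]`. C5 is a carbinol carbon: it bears a methyl group, the hydrogen H5 and the hydroxyl oxygen O6, which holds H6. C5 is bonded to a vinyl carbon that carries a terminal methylene group and an ester oxygen. That oxygen leads on to C7, the carbonyl carbon of an acetate, with its own methyl group and the carbonyl oxygen O4. The product is `C=C(O[CH:7](C)[OH:4])[C:5](C)=[O:6]`. Two bonds form, C7-H5 and O4-H6. Two bonds break, C5-H5 and O6-H6. C5-O6 rises to a double bond, and C7-O4 drops to a single bond. The alcohol end becomes a methyl ketone, and the ester carbon ends up with a hydrogen and a hydroxyl group. The reacting atoms form a ring of six atoms at the transition state.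

What would one expect from this alone? The forecaster judged the ester carbon to be a weak acceptor of H5, because the neighbouring oxygen was thought to donate into it. The forecaster judged the carbinol to be an ordinary source of that hydrogen, and it reasoned that the gas phase offers no outside acid or base, so the barrier should be high. The forecaster judged the product side to lie above the reactant side, so the transition state should come late. The forecaster thought that hydroxyl protons move readily, and it reasoned that sending H6 over to O4 would prepare both C7 and C5 for the shift of H5. It therefore expected O4-H6 to change before C5-H5, and the path would run in two stages through a single transition state.

What has to be fixed before any number can be weighed? Two conventions: unless something else is named, an energy here is an electronic energy at B3LYP-D3(BJ)/def2-SVP in the gas phase, and a barrier is counted from the minimum at the reactant end of the path, and charges are IAO charges and bond orders are Wiberg bond orders in the IAO basis.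

Where do the two hydrogens stand on the way up, and what has that cost? In the calculation, 26% into the stretch of the path in which the bonds change, the electronic energy at B3LYP-D3(BJ)/def2-SVP in the gas phase stands at 30.8 kcal/mol above the minimum at the reactant end of the path; C7-H5 is 1.74 Å long (bond order 0.11), O4-H6 is 1.53 Å long (0.15), C5-H5 is 1.15 Å long (0.79), O6-H6 is 0.99 Å long (0.71).

The next thing to know is the height of the top. The path's own summit amounts to a barrier of 46.1 kcal/mol in electronic energy above the minimum at the reactant end of the path at B3LYP-D3(BJ)/def2-SVP in the gas phase. A second functional on the same geometry yields a barrier of 50.8 kcal/mol in electronic energy above the minimum at the reactant end of the path at ωB97M-V/def2-TZVP//B3LYP-D3(BJ)/def2-SVP in the gas phase. Against the height, the blind forecast of 40.0 kcal/mol for the barrier in electronic energy above the minimum at the reactant end of the path at B3LYP-D3(BJ)/def2-SVP in the gas phase came out 6.1 kcal/mol too low.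

Where along the path does that summit lie? The transition state comes at 52% of the stretch of the path in which the bonds change. On its position, the blind forecast that the transition state would be late does not hold: judged by how far the bond changes have come, the transition state is central.

How far have the four bonds to hydrogen come at the summit? For the carbon-bound hydrogen, C5-H5 and C7-H5 are about equally far along at the transition state. For the oxygen-bound one, O6-H6 and O4-H6 are about equally far along at the transition state. Across the two pairs, at the transition state, C5-H5 is further along than O4-H6.

Does that decide a sequence along the path? Concerning the sequence: the blind forecast that O4-H6 would change before C5-H5 along the path has the numbers leaning against it: they put C5-H5 ahead at the transition state, though not by enough on every measure for a firm call. The forecast that the path would run in two stages does not hold: along the path the bonds change in one stage.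

What remains to look at is the far end of the stretch, where H5 and H6 have reached their new partners. There the computed path shows that 100% into the stretch of the path in which the bonds change, the electronic energy at B3LYP-D3(BJ)/def2-SVP in the gas phase stands at 22.3 kcal/mol above the minimum at the reactant end of the path; C7-H5 is 1.10 Å long (bond order 0.88), O4-H6 is 0.97 Å long (0.75), C5-H5 is 1.96 Å long (0.04), O6-H6 is 1.64 Å long (0.12).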